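Question: what happens to the bonds in the step `C[N+:8](C)([O-:5])[CH:9]1CC(C#N)(C#N)[CH2:4]1>>C[N:8](C)[OH:5].N#CC1(C#N)C[CH:9]=[CH:4]1`, and what barrier does it have? As drawn, from left to right, this step is a Cope elimination. H4-O5 has to be made, and H4-C4 and C9-N8 have to be broken. The reactant `C[N+:8](C)([O-:5])[CH:9]1CC(C#N)(C#N)[CH2:4]1` is a cyclobutane with an amine oxide group on C9. N8 carries two methyl groups and a formal positive charge, and O5, bonded to N8 alone, carries the formal negative charge. C9 is a ring carbon with one hydrogen, bonded to N8, to C4 and to a ring methylene group. C4, its ring neighbour, bears two hydrogens, H4 among them, and its other ring neighbour is the carbon with two cyano groups. Two molecules result. One is `C[N:8](C)[OH:5]`, in which O5 bears the former H4 and N8 is neutral. The other is the cyclobutene `N#CC1(C#N)[CH:4]=[CH:9]C1`: C4-C9 rises to a double bond, and C4 and C9 each bear one hydrogen. Electronic energies in the gas phase, barriers from the reactant at its lowest located minimum; both levels on geometries from B3LYP-D3(BJ)/def2-SVP. Between B3LYP/def2-SVP and B3LYP-D3(BJ)/def2-SVP this step's barrier moves by +0.7 kcal/mol: from 22.0 kcal/mol to 22.7 kcal/mol. The moves of 81 steps computed alike in its class have the median +0.7 kcal/mol; the middle eight tenths reach from -0.2 kcal/mol to +1.6 kcal/mol: this step lies inside that span. The allowance is larger than the size of the class's median move, +0.7 kcal/mol, and carries more weight; on a next step computed alike the B3LYP/def2-SVP barrier and the class's median together estimate the barrier that B3LYP-D3(BJ)/def2-SVP would give, allowance 0.9 kcal/mol: among the steps counted the allowance covered eight of ten or more. Left as they are, this step's two barriers are 0.7 kcal/mol apart; counting the median in, the sum is 22.7 kcal/mol, the distance 0.0 kcal/mol: within the allowance. The 81 steps counted do not include this step.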